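Which bonds have to be made and broken in `[CH3:8][OH:5].CC(C)(c1ccco1)[CH:9]=[O:7]>>[CH2:8]=[O:5].CC(C)(c1ccco1)[CH2:9][OH:7]`, and what does the calculation say of the barrier of this step and of its class? As drawn, from left to right, this step is an uncatalysed transfer of two hydrogens from an alcohol to a carbonyl group. Two bonds form, H8-C9 and H5-O7, and two break, H8-C8 and O5-H5. C8-O5 rises to a double bond and C9-O7 drops to a single bond. H8 passes from carbon to carbon, from C8 to C9, and H5 from oxygen to oxygen, from O5 to O7.

The alcohol is methanol, `[CH3:8][OH:5]`. C8 is its methyl carbon and bears three hydrogens, H8 among them, and O5 is its hydroxyl oxygen, which bears H5. The carbonyl partner is the aldehyde `CC(C)([CH:9]=[O:7])c1ccco1`. Its carbonyl carbon C9 bears one hydrogen, the doubly bonded O7 and a quaternary carbon. That quaternary carbon carries two methyl groups and a furan ring, joined through the ring carbon next to the ring oxygen. The furan ring has five atoms, four carbons and one oxygen, and none of its bonds stands among those that change. The two methyl groups are likewise untouched. Neither reactant carries a formal charge, and neither product does.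

The products are formaldehyde, `[CH2:8]=[O:5]`, in which C8 retains two hydrogens and is doubly bonded to O5, and the primary alcohol `CC(C)([CH2:9][OH:7])c1ccco1`, in which C9 now bears the former H8 beside its original hydrogen and O7 bears the former H5.

The geometries come from B3LYP-D3(BJ)/def2-SVP; the barriers, electronic energies in the gas phase, count from the separated molecules. -5.1 kcal/mol: by so much this step's barrier moves from B3LYP/def2-SVP, 25.4 kcal/mol, to B3LYP-D3(BJ)/def2-SVP, 20.3 kcal/mol. Among the 75 steps of its class computed alike the median move is -5.2 kcal/mol; between -6.8 kcal/mol and -4.2 kcal/mol lie eight of ten: this step lies inside that span. In eight of ten or more of these steps the class's median, added to the barrier at B3LYP/def2-SVP, gave the barrier at B3LYP-D3(BJ)/def2-SVP to within 1.6 kcal/mol: on a next step of the class computed alike allow for that much. On this step itself 25.4 kcal/mol with the median added gives 20.2 kcal/mol, 0.1 kcal/mol from the 20.3 kcal/mol at B3LYP-D3(BJ)/def2-SVP: within that allowance; taken as it is, the barrier at B3LYP/def2-SVP misses that at B3LYP-D3(BJ)/def2-SVP by 5.1 kcal/mol; this step is one of the 75 steps counted. With the geometries unchanged, a better level, ωB97M-V/def2-TZVP, gives this step a barrier of 29.0 kcal/mol.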